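`CC(=O)OC[C@:4]1(C(F)(F)F)[CH2:7][C:3](=O)[O:9]1>>CC(=O)OC[C:4](C(F)(F)F)=[O:9].O=[C:3]=[CH2:7]`

`CC(=O)c1ccc([C@@:4]2(C(F)(F)F)[CH2:7][C:3](=O)[O:9]2)cc1>>CC(=O)c1ccc([C:4](C(F)(F)F)=[O:9])cc1.O=[C:3]=[CH2:7]`

The pair shown is made of two reactions of a single class: from left to right as drawn, a [2+2] cycloreversion of a beta-lactone to a ketene and a carbonyl compound each time.

In the acetoxymethyl member and the 4-acetylphenyl member alike, the bonds that change lie among the same four labelled atoms. Each left-hand side is one molecule containing a four-membered lactone ring. The members of that ring are C4, C7, C3 and O9: C7 is bonded to C4 and C3, and O9 is bonded to C3 and C4. Each right-hand side is two molecules, ketene and a ketone. Ketene contains C3 and C7, and the ketone contains C4 and O9. The C7-C4 bond and the O9-C3 bond are gone on the right-hand side, which leaves no ring of these atoms. The C7-C3 bond rises to a double bond, and the C4-O9 bond rises to a double bond. The one group that is changed is the group on C4. In the acetoxymethyl member, a methylene carbon is bonded to C4, and that carbon bears the acetate oxygen. In the 4-acetylphenyl member, a benzene ring carbon is bonded to C4, and the acetyl group stands para to that carbon on the benzene ring. On the left-hand side, the changed group sits on C4 as a substituent of the lactone ring. On the right-hand side, it sits on the same atom, C4, as a substituent of the ketone carbonyl carbon.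

One definition serves both members: right-hand side less left-hand side, taken between the separate, relaxed molecules of the two sides; structures are not part of the comparison: reactants and products are those optimised at B3LYP-D3(BJ)/def2-SVP for both levels; reaction energies are ranked with their signs, the more negative being the lower, and not ranked at 1.0 kcal/mol or less apart; neither the kind of energy nor the medium changes: each number is an electronic reaction energy in the gas phase.

The reaction energies at B3LYP-D3(BJ)/def2-SVP are 36.4 kcal/mol (the acetoxymethyl member) and 31.3 kcal/mol (the 4-acetylphenyl member); the 4-acetylphenyl member's reaction energy is the lower of the two, by 5.1 kcal/mol.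

At ωB97M-V/def2-TZVP the acetoxymethyl member shows a reaction energy of 36.0 kcal/mol, the 4-acetylphenyl member one of 32.6 kcal/mol; the two differ by 3.4 kcal/mol, with the 4-acetylphenyl member the lower.

On paper, the 4-acetylphenyl member's reaction forwards and the acetoxymethyl member's backwards add up to an exchange, whose energy is the 4-acetylphenyl member's reaction energy less the acetoxymethyl member's.

The acetoxymethyl member's reaction energy shifts by -0.4 kcal/mol between B3LYP-D3(BJ)/def2-SVP and ωB97M-V/def2-TZVP; the 4-acetylphenyl member's shifts by +1.3 kcal/mol; the difference between the two changes by 1.7 kcal/mol, from -5.1 kcal/mol to -3.4 kcal/mol.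

From 138 reactions of this class 170 pairs were formed and counted: by size, reaction energies shift by 1.0 kcal/mol in the median and differences change by 0.8 kcal/mol; eight in ten differences change by no more than 1.4 kcal/mol; for the 136 pairs that can be ranked at B3LYP-D3(BJ)/def2-SVP, the ranking at ωB97M-V/def2-TZVP is the same in 126, reversed in none and too close to call in 10; this pair is part of that count.

Given a further pair from this class, the difference at B3LYP-D3(BJ)/def2-SVP is kept as the estimate at ωB97M-V/def2-TZVP, with 1.4 kcal/mol either way covering eight cases out of ten; in 126 of the 136 ranked pairs the lower member stays the same; the 0.8 kcal/mol of a difference compares with 1.0 kcal/mol for a reaction energy on its own: larger, though not double; the counts compare one setting with the other and give no verdict on either level.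

This pair: a change of 1.7 kcal/mol in the difference, outside the 1.4 kcal/mol that covers eight pairs in ten; the ranking is the same both times: the 4-acetylphenyl member lies lower at B3LYP-D3(BJ)/def2-SVP and at ωB97M-V/def2-TZVP.

How often such an estimate holds was counted on some computed cases of the class; for further cases it may hold less often.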